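Start with what is drawn. The reactant `C[C@H:7](C[NH:1][CH:9]=[O:10])[OH:6]` has a secondary alcohol carbon, C7, which carries a methyl group, the hydrogen H7, the hydroxyl oxygen O6 with its hydrogen H6, and a methylene group. That methylene leads to the nitrogen N1, and N1 bears the formyl group made of C9 and O10. The product `C[C:7](C[NH:1][CH2:9][OH:10])=[O:6]` is a ketone at C7, and C9 now holds a hydroxyl group and one further hydrogen.

Two hydrogens change places. C7-H7 breaks and C9-H7 forms. O6-H6 breaks and O10-H6 forms. The carbon-oxygen bond C7-O6 rises to a double bond, and C9-O10 drops to a single bond. The reacting atoms C7, H7, C9, O10, H6 and O6 make up a ring of six atoms at the transition state.

What would one expect from the drawing alone? The forecaster reasoned that the nitrogen next to C9 feeds electron density into the carbonyl group, so that C9 should be a reluctant taker of H7. It reasoned that the product side should be the poorer one in energy, and it therefore expected a late transition state. The forecaster argued that the methylene and N1 tie the six-atom array into a further ring, which should add to the cost. For a neutral transfer without any catalyst it expected a high barrier. On the sequence, the forecaster pictured H6 sliding toward O10 readily, which would put negative character on O6 and push H7 off C7. It expected C7-H7 to lengthen before C9-H7 completes, and it expected all of this to happen in one continuous stage with no intermediate.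

Now the path itself, with two conventions stated once. For the energies, barriers are counted from the minimum at the reactant end of the path; unless something else is named they are given in electronic energy, in the gas phase, at B3LYP-D3(BJ)/def2-SVP. For the bonding, the charges are IAO charges and the bond orders are of Wiberg's kind, in the IAO basis.

Look at the four bonds to hydrogen near the reactant end of the stretch: at 2% of the stretch of the path in which the bonds change the electronic energy at B3LYP-D3(BJ)/def2-SVP in the gas phase is 30.6 kcal/mol above the minimum at the reactant end of the path, with C9-H7 at 1.90 Å (bond order 0.04), O10-H6 at 1.55 Å (0.14), C7-H7 at 1.10 Å (0.88), O6-H6 at 0.99 Å (0.73). The thing to watch from here is where each hydrogen sits between its old partner and its new one.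

How high is the top? The calculation gives a 58.6 kcal/mol barrier in electronic energy above the minimum at the reactant end of the path at B3LYP-D3(BJ)/def2-SVP in the gas phase. A single-point check on the same geometry gives a 60.7 kcal/mol barrier in electronic energy above the minimum at the reactant end of the path at ωB97M-V/def2-TZVP//B3LYP-D3(BJ)/def2-SVP in the gas phase. On the height, the blind forecast of 48.0 kcal/mol for the barrier in electronic energy above the minimum at the reactant end of the path at B3LYP-D3(BJ)/def2-SVP in the gas phase came out 10.6 kcal/mol too low.

Where along the stretch does that top stand? According to the calculation, the transition state lies at 43% of the stretch of the path in which the bonds change. On its position, the blind forecast that the transition state would be late does not hold: judged by how far the bond changes have come, the transition state is central.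

Each hydrogen can be asked about at the top through its own pair of bonds. For H7, at the transition state, C7-H7 and C9-H7 are about equally far along. For H6, at the transition state, O6-H6 and O10-H6 are about equally far along. On the sequence of the two bonds to H7, the blind forecast that C7-H7 would change before C9-H7 along the path stays open: the calculation does not settle it. On the course of the path, the forecast that the path would run in one stage holds: along the path the bonds change in one stage.

What remains is to look at the same four bonds to hydrogen near the product end of the stretch: at 97% of the stretch of the path in which the bonds change the electronic energy at B3LYP-D3(BJ)/def2-SVP in the gas phase is 33.8 kcal/mol above the minimum at the reactant end of the path, with C9-H7 at 1.14 Å (bond order 0.89), O10-H6 at 0.99 Å (0.75), C7-H7 at 2.15 Å (0.03), O6-H6 at 1.62 Å (0.12).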